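Which bonds change when this amine borane meets this aldehyde, and what sits at the atoms that react?

Start with the groups on the left side of `COC(=O)C[NH2+:8][BH3-:5].C1CC1[CH:9]=[O:4]>>COC(=O)C[NH:8][BH2:5].C1CC1[CH2:9][OH:4]`: N8 carries a methylene group that bears the methyl ester group, and C9 carries a cyclopropyl ring. The step drawn here, read from left to right, is a transfer of two hydrogens from an amine borane to a carbonyl group.

Look at the amine borane. N8 has a formal positive charge and carries two hydrogens, one of them H8, and it is bonded to B5. B5 has a formal negative charge and carries three hydrogens, one of them H5. In the aldehyde, C9 carries one hydrogen and is double-bonded to O4.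

Now the changes. H5 passes from B5 to C9, and H8 passes from N8 to O4. H8-N8 and B5-H5 break, while H8-O4 and H5-C9 form. C9-O4 drops to a single bond. On the right side, C9 of the alcohol `[OH:4][CH2:9]C1CC1` carries two hydrogens, H5 among them, and O4 carries the former H8. In `[BH2:5][NH:8]CC(=O)OC`, N8 carries one hydrogen, B5 carries two, and neither atom has a formal charge as drawn.

The barriers told here are electronic energies, all at B3LYP-D3(BJ)/def2-SVP; barriers are heights above the separated molecules; the structures are the gas-phase ones throughout, and a solvent model is laid on them in single-point calculations. For this step a barrier of 3.1 kcal/mol in the gas phase stands beside one of 10.9 kcal/mol in a conductor-like polarizable continuum model of acetonitrile; the shift with the change of medium is +7.8 kcal/mol. Looking at all 62 counted steps of this class, this change of medium moves the barrier by +9.6 kcal/mol in the median; +8.3 kcal/mol to +10.7 kcal/mol covers eight of ten steps; this step, itself counted, lies below that span. With a further step of the class in view, the barrier in the gas phase plus 9.6 kcal/mol serves as the estimate of the one in the conductor-like model of acetonitrile; that estimate has a margin of 1.3 kcal/mol, the span's greatest distance from the median; the margin is as wide as the shift scatters in the class and says nothing of a model's accuracy. On the present step 3.1 kcal/mol plus 9.6 kcal/mol comes out at 12.7 kcal/mol; computed in the conductor-like model of acetonitrile, the barrier is 10.9 kcal/mol, a distance of 1.8 kcal/mol, outside the margin; had nothing been added, 7.8 kcal/mol would lie between the two.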